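On the nitrile oxide `C[C:1]#[N+:9][O-:6]`, C1 carries a methyl group and a triple bond to N9, which holds a formal positive charge and is bonded to O6, the atom with the formal negative charge. On the imine `C/[CH:8]=[N:4]/c1ccccc1`, C8 carries a methyl group and a hydrogen, and N4 carries a phenyl group. The reaction as drawn is `C[C:1]#[N+:9][O-:6].C/[CH:8]=[N:4]/c1ccccc1>>C[C:1]1=[N:9][O:6][C@H:8](C)[N:4]1c1ccccc1`. The step drawn here, read from left to right, is a 1,3-dipolar cycloaddition of a nitrile oxide to an imine.

Two bonds form: C1-N4 and O6-C8. The product `C[C:1]1=[N:9][O:6][C@H:8](C)[N:4]1c1ccccc1` is a ring of five atoms, joined in the sequence C1, N9, O6, C8, N4, and it has no formal charges. No bond of either reactant is gone from the drawing. C1-N9 is drawn as a double bond on the product side, where the nitrile oxide has a triple bond. N4-C8 drops to a single bond. C8 is a stereocentre in the product, drawn with a defined configuration, with O6, N4, a methyl group and a hydrogen as its four substituents. N4 has three single bonds there, to C1, C8 and the phenyl group.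

Both levels are run on one set of geometries, from B3LYP-D3(BJ)/def2-SVP; reaction energies are differences between the separate, relaxed molecules of the two sides; the energies are electronic, in the gas phase. From M06-2X/def2-TZVP to ωB97M-V/def2-TZVP this step's reaction energy goes from -41.6 kcal/mol to -44.3 kcal/mol; that is a shift of -2.7 kcal/mol. In this class, with 74 steps counted, shifts run from -3.5 kcal/mol to -1.8 kcal/mol in eight cases of ten, with a median of -2.8 kcal/mol; among those counted, this step lies inside that span. On a further step of the class, the reaction energy at ωB97M-V/def2-TZVP is estimated as the one at M06-2X/def2-TZVP less 2.8 kcal/mol, usually to within 1.0 kcal/mol (how far that span reaches from its median); the margin is on the shift between the two levels alone, not on how accurate either level is. On this step: -41.6 kcal/mol less 2.8 kcal/mol gives -44.4 kcal/mol, against -44.3 kcal/mol at ωB97M-V/def2-TZVP, 0.1 kcal/mol away, inside the margin.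

How often such an estimate holds was counted on some computed cases of the class; for further cases it may hold less often.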